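The forecaster could see the two drawn structures, the list of bonds that change, and the method to be applied; it could see no energy, no distance and no bond order. The reactant `C[C@:6](C#N)([C:5]#[CH:1])[OH:7]` carries four groups on the quaternary carbon C6: a methyl group, a cyano group, the hydroxyl oxygen O7 and the ethynyl unit made of C5 and the terminal carbon C1. The product `C[C:6](C#N)=[C:5]=[CH:1][OH:7]` is a hydroxyallene in which the oxygen sits on C1. Read from the drawings, C6-O7 breaks and O7-C1 forms. The triple bond C5-C1 drops to a double bond. The single bond C6-C5 rises to a double bond. The hydrogen on O7 stays where it is, and the whole hydroxyl group travels from one end of the three-carbon chain to the other. The reacting atoms C6, C5, C1 and O7 close a ring of four atoms at the transition state.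

From these structures the forecaster reasoned that the oxygen would have to bridge C6 and C1 while the carbon chain bends to bring both ends within reach of it. It reasoned that a four-centred shift of a heteroatom in a neutral, isolated molecule would have no easy orbital pathway, and that nothing present could act as a catalyst or a polar surrounding, so the barrier should be inherently high. The forecaster argued that the methyl group could support positive charge on C6 as the oxygen departs, but that the cyano group would oppose such charge. The transition state was therefore expected to stay tight, with both partial bonds to oxygen kept. The forecaster pictured the breaking bond as clearly stretched and expected the forming bond to be slightly shorter than it, the two being nearly symmetric. Because of this near-symmetry of the bridge the forecaster judged that the saddle point would be central.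

The geometry comes first. In the optimised saddle-point structure the departing oxygen stands at a C6-O7 distance of 1.74 Å at the transition state, against a C6-O7 distance of 1.42 Å at the reactant end of the path. On this length, the blind forecast of 1.95 Å for C6-O7 at the transition state was 0.21 Å too long. At the other end of the bridge the structure has an O7-C1 distance of 1.74 Å, which is to be set beside an O7-C1 distance of 1.36 Å at the product end of the path. The blind forecast of 1.90 Å for O7-C1 at the transition state was 0.16 Å too long. The vibration that carries the molecule over the saddle point has a single imaginary frequency of 545i cm-1; within it, O7-C1 makes up 55% of the stretching of the two forming and breaking bonds in the imaginary mode, and C6-O7 makes up 45% of the stretching of the two forming and breaking bonds in the imaginary mode.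

The next question is how high this four-atom ring lies. For the convention, unless something else is named, an energy here is an electronic energy at ωB97M-V/def2-TZVP on geometries from B3LYP-D3(BJ)/def2-SVP in the gas phase, and a barrier is counted from the minimum at the reactant end of the path. The climb comes out as a 65.5 kcal/mol barrier in electronic energy above the minimum at the reactant end of the path at ωB97M-V/def2-TZVP//B3LYP-D3(BJ)/def2-SVP in the gas phase. Concerning its height, the blind forecast of 52.0 kcal/mol for the barrier in electronic energy above the minimum at the reactant end of the path at ωB97M-V/def2-TZVP//B3LYP-D3(BJ)/def2-SVP in the gas phase was 13.5 kcal/mol too low. The two ends of the path are separated by a reaction energy of -6.7 kcal/mol in electronic energy between the minima at the two ends of the path at ωB97M-V/def2-TZVP//B3LYP-D3(BJ)/def2-SVP in the gas phase.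

What remains is where along the change of bonding the saddle point stands. In what comes now, by bond order is meant the Wiberg bond order in the IAO basis, by charge the IAO charge, at B3LYP-D3(BJ)/def2-SVP. The bridge to oxygen shows an O7-C1 bond order of 0.56 at the transition state and a C6-O7 bond order of 0.59. In the carbon chain the calculation finds a C5-C1 bond order of 2.12 and a C6-C5 bond order of 1.12. Expressed as progress, O7-C1 has made 51% of its change in bond order, and C6-O7 has made 39% of its change in bond order. On average the two forming and breaking bonds stand at 45% of their change in bond order, with a synchronicity of 0.86 at the transition state. As to the shape of the route, the path runs in one stage. For the position of the transition state, the blind forecast that the transition state would be central holds: the saddle point is central.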